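At the reactant end of the path every bond is still as drawn in the nitroalkane `CCCC(C)(C)[N+](=O)[O-]`. The step as drawn, with labels on the reacting atoms, is `CCC[C@@:9](C)([CH3:1])[N+:4](=[O:7])[O-:6]>>CCC[C:9](C)=[CH2:1].[N:4](=[O:7])[OH:6]`. The step drawn here, read from left to right, is a five-centre loss of nitrous acid from a nitroalkane.

The reactant is a tertiary nitroalkane. C9 carries four groups: the nitro group through N4, the methyl carbon C1, a second methyl group that bears no label, and an unbranched propyl chain. C9 itself bears no hydrogen. C1 carries three hydrogens, and one of them, H1, is the atom that changes its partner. The carbon of the propyl chain that stands next to C9 is a methylene group with two hydrogens of its own, and neither it nor the rest of the chain has a bond on the list of changes. The same goes for the unlabelled methyl group. In the nitro group N4 carries a formal positive charge, O6 a formal negative charge and O7 a double bond to N4.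

Reading along the named atoms gives a chain, C1, C9, N4, O6, with H1 attached at its carbon end. Between the two sides of the arrow two bonds break and one bond forms. H1-C1 breaks, and C9-N4 breaks, which parts the nitrogen from the carbon skeleton. H1-O6 forms, so the hydrogen taken from the methyl carbon ends up on the oxygen that carried the negative charge. C1-C9 rises to a double bond. N4-O6 is drawn single on both sides of the arrow, and N4-O7 double on both sides.

Two neutral molecules stand at the product end. One is the alkene `[CH2:1]=[C:9](C)CCC`, in which C1 is a terminal methylene carbon with two hydrogens and C9 keeps its methyl group and its propyl chain. The other is nitrous acid, `[O:7]=[N:4][OH:6]`, in which N4 is bonded to O7 and O6, and O6 carries the former H1.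

A bond's progress is the share made of its change in Wiberg bond order from end to end of the path; the energies, electronic, in the gas phase, at B3LYP-D3(BJ)/def2-SVP, count from the minimum at the reactant end of the path. 42.0 kcal/mol is the barrier, +19.9 kcal/mol the reaction energy. At the saddle point H1-O6 measures 1.27 Å (bond order 0.42), H1-C1 measures 1.37 Å (bond order 0.42) and C9-N4 measures 2.29 Å (bond order 0.19). There the three forming and breaking bonds have come 63% of their way on the mean; in its class, 37 steps computed alike, the median is 61% and eight of ten lie between 60% and 62%: this step lies at the upper edge of that span, within a point of its end. Up to a reaction energy of +18.9 kcal/mol, their median, these steps make up the less uphill half, with saddle points at a median of 61%; the other half at 61%: within a point of each other: in this class the two halves do not part; this step is of the more uphill half. Beside two other classes computed alike, from the most downhill on, each with its median reaction energy and the median of how far the bonds have come at its saddle points: a 1,5-electrocyclisation of a C-vinyl nitrile ylide, 66 steps: -42.9 kcal/mol, 25%; a 1,3-dipolar cycloaddition of an azide to an alkene, 470 steps: -20.4 kcal/mol, 35%; this step's class, 37 steps: +18.9 kcal/mol, 61%. Eight of ten or more of the steps of this step's class keep within one point of its median; allow for as much on a next step of the class.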